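`N[C:8](N)=[N:6]O.N[C:1](N)=[N:4]O`

I start with what the forecaster could see: two drawn molecules, the product, the bonds that change, and the question. No energy, no length, no bond order was in view.

I read the same drawings. The two reactants are the same molecule twice. To keep them apart, partner A is `NC(N)=NO`, which bears C1 and N4, and partner B is `NC(N)=NO`, which bears N6 and C8. Each one has a carbon that carries two amino groups and is doubly bonded to a nitrogen. That nitrogen bears a hydroxyl group. The product is `N[C:8]1(N)[N:6](O)[C:1](N)(N)[N:4]1O`. It holds a ring of four atoms, carbon and nitrogen in alternation. C1-N6 forms. N4-C8 forms. C1-N4 drops to a single bond. C8-N6 drops to a single bond. The carbon of each molecule goes to the nitrogen of the other, head to tail.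

Now the forecast, step by step. The forecaster reasoned that a direct union of two double bonds in one thermal step should be forbidden by orbital symmetry. It thought that no lone pair was placed to open an easier polar route, which is probably a mistake, since each doubly bonded nitrogen has an in-plane lone pair that can attack the other partner's carbon. Both carbons would give up the stabilisation lent by their amino groups as they become tetrahedral. The nitrogens with the hydroxyl groups were expected to give up their conjugation with the core as well. The small ring of the product was thought to add a further cost. From all this the forecaster concluded that the climb would be steep.

On geometry, the forecaster argued that identical partners should meet almost symmetrically. The two forming bonds were expected to be close to each other in length. It thought that contacts between the hydroxyl and amino groups might skew the approach. The forecaster reasoned that electronic reorganisation in a forbidden union would trail the approach of the nuclei, so that both forming bonds should still be stretched beyond a finished single bond at the saddle point. The forecaster judged that the position of the transition state should be central.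

Now the calculation. I take the geometry before anything else. The reacting atoms form a ring of four at the saddle point. The optimised saddle point has C1-N6 measuring 1.77 Å at the transition state. For this bond, the forecast of 1.98 Å for C1-N6 came out 0.21 Å too long. Across the ring I find N4-C8 measuring 2.18 Å. The forecast of 2.02 Å for N4-C8 came out 0.16 Å too short. Side by side, C1-N6 at the transition state, 1.77 Å, is shorter than N4-C8, 2.18 Å. The forming bonds differ more in length than the forecaster expected.

Next question: how far has each bond come? A convention is needed here: charges are IAO charges and bond orders are Wiberg bond orders in the IAO basis, at B3LYP-D3(BJ)/def2-SVP. With that fixed, C1-N6 has covered 61% of the way to its product bond order at the transition state, and N4-C8 has covered 26% of the way to its product bond order. As a mean, the two forming bonds have made 44% of their change in bond order on average. On where the saddle point lies along the path, the blind forecast that the transition state would be central holds: the saddle point is central.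

What do the old double bonds look like at that point? The calculation finds C1-N4 with a bond order of 1.13 at the transition state and C8-N6 with a bond order of 1.11. Does charge move between two identical molecules? In the computed charges, partner A has taken up 0.22 e of charge at the transition state.

Only the energy is left. I fix the terms once: the level is M06-2X/def2-TZVP//B3LYP-D3(BJ)/def2-SVP in the gas phase and the energies are given in electronic energy, unless something else is named; a barrier is counted from the complex of the two partners. The end point of the path comes with a reaction energy in electronic energy between the minima at the two ends of the path at M06-2X/def2-TZVP//B3LYP-D3(BJ)/def2-SVP in the gas phase that comes to 21.6 kcal/mol. How high is the climb to the four-atom ring? Computed, it is a barrier of 58.3 kcal/mol in electronic energy above the complex of the two partners at M06-2X/def2-TZVP//B3LYP-D3(BJ)/def2-SVP in the gas phase. Set against that number, the blind forecast of 40.0 kcal/mol for the barrier in electronic energy above the complex of the two partners at M06-2X/def2-TZVP//B3LYP-D3(BJ)/def2-SVP in the gas phase came out 18.3 kcal/mol too low.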